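Which bonds have to be made and broken in `[CH2:9]=[NH+:4][CH2-:1].C/[CH:7]=[CH:3]/CO>>C[C@H:7]1[CH2:9][NH:4][CH2:1][C@@H:3]1CO`? Two bonds have to be made, C9-C7 and C1-C3. C9-N4 drops to a single bond, and C7-C3 drops to a single bond. Take the left-hand partner, `[CH2:9]=[NH+:4][CH2-:1]`, and read along its chain of three heavy atoms: C9 is a methylene carbon double-bonded to N4, N4 carries the positive charge and one hydrogen, and C1 is the carbon with the negative charge. The other partner, `C/[CH:7]=[CH:3]/CO`, is an alkene drawn trans: C7 bears a methyl group and C3 bears a hydroxymethyl group. Now see what the drawing asks of you. C9 ends up joined to C7, and C1 ends up joined to C3. N4 already links C9 and C1, so a ring closes. That ring, as drawn in `C[C@H:7]1[CH2:9][NH:4][CH2:1][C@@H:3]1CO`, has five atoms: C7, C9, N4, C1 and C3. N4 is drawn neutral there, and the methyl and hydroxymethyl groups stay on C7 and C3.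

The step drawn here, read from left to right, is a 1,3-dipolar cycloaddition of an azomethine ylide to an alkene.

The transition state here is endo, with the methyl group as the reference group, and its reacting atoms form a ring of five.

You need two conventions in hand for what comes next. Unless something else is named, an energy here is an electronic energy at B3LYP-D3(BJ)/def2-SVP in the gas phase and a barrier is counted from the complex of the two partners. Charges are IAO charges and bond orders are Wiberg bond orders in the IAO basis.

Let us walk the path from the reactant end towards the product end. Where does the transition state lie? The transition state is reached at 40% of the stretch of the path in which the bonds change. Put your eye on C9-C7 and C1-C3: once 40% of the stretch of the path in which the bonds change lies behind, the electronic energy at B3LYP-D3(BJ)/def2-SVP in the gas phase has come to 9.3 kcal/mol above the complex of the two partners; C9-C7 measures 2.37 Å (bond order 0.28), C1-C3 measures 2.61 Å (0.24). How high is the climb, then? The climb comes out as a barrier of 9.3 kcal/mol in electronic energy above the complex of the two partners at B3LYP-D3(BJ)/def2-SVP in the gas phase. Beside it stands a barrier of 9.2 kcal/mol in electronic energy above the complex of the two partners at ωB97M-V/def2-TZVP//B3LYP-D3(BJ)/def2-SVP in the gas phase. Is this transition state early or late? At the transition state the two forming bonds stand, on average, at 26% of their change in bond order; under 40% counts as early and over 60% as late, so it is early; the per cent of the stretch measures something else, the place on the way. The path has a single stage.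

Now move on along the path and read C9-C7 and C1-C3 again: once 97% of the stretch of the path in which the bonds change lies behind, the electronic energy at B3LYP-D3(BJ)/def2-SVP in the gas phase has come to 38.8 kcal/mol below the complex of the two partners; C9-C7 measures 1.61 Å (bond order 0.95), C1-C3 measures 1.84 Å (0.88). Note that the point at 97% of that stretch is not the path's end: its energy stands 15.3 kcal/mol above the minimum at the product end of the path. The step as drawn has a reaction energy that comes to -54.1 kcal/mol in electronic energy between the minima at the two ends of the path at B3LYP-D3(BJ)/def2-SVP in the gas phase. For steps of this kind the more reliable ωB97M-V/def2-TZVP puts the reaction energy about 9 kcal/mol lower than B3LYP-D3(BJ)/def2-SVP does, which would make it about -63 kcal/mol for this step.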